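A forecaster working blind could see the drawn structures, the bonds that change, the level and the medium, and could see no number from the calculation. The step as drawn is `F/[CH:8]=[CH:6]/[CH:7]=[CH2:4].C[C:5](C)=[CH:3]C=O>>C[C:5]1(C)[C@H:8](F)[CH:6]=[CH:7][CH2:4][C@@H:3]1C=O`. The step drawn here, read from left to right, is a Diels-Alder reaction. Partner A is `[CH2:4]=[CH:7]/[CH:6]=[CH:8]/F`, which bears C4, C6, C7 and C8, and partner B is `C[C:5](C)=[CH:3]C=O`, which bears C3 and C5. Reading the labels, C4 is the methylene end of partner A and C8, at the other end, carries the fluorine. In partner B, C3 carries one hydrogen and the formyl group, and C5 carries two methyl groups. Two bonds form, C4-C3 and C8-C5, and a six-membered ring closes. As drawn, C3-C5, C4-C7 and C6-C8 each drop to a single bond, while C7-C6 rises to a double bond. The path discussed here is endo, with the carbonyl group of partner B s-cis to the reacting C3-C5 double bond.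

From these structures the forecaster reasoned that the two new bonds would grow in very unequal surroundings. It reasoned that C4-C3 should close with little resistance, joining an unsubstituted end to a carbon bearing only a hydrogen and the aldehyde group. The forecaster thought that this bond would also gain from polarization, with C3 next to the carbonyl and C4 carrying the larger frontier coefficient, but it was mistaken about the role of C3, since the carbonyl makes the far carbon, C5, the electrophilic end of the double bond. The forecaster argued that C8 and C5 would be difficult to bring together, with two methyl groups on one carbon and fluorine lone pairs repelling the approach from the other. A strongly asynchronous transition state was expected, with a short C4-C3 and a long C8-C5. The forecaster judged that the barrier should stand noticeably above that of a simple diene with an unencumbered unsaturated aldehyde. It argued that the methyl groups on C5 would weaken the electron-poor character of that carbon, and that fluorine would do little to activate partner A. The forecaster concluded that the transition state would be central overall, since the advanced bond should be only moderately shortened and the other bond should remain long.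

For what the calculation finds, here the level is ωB97X-D/def2-TZVP//B3LYP-D3(BJ)/def2-SVP in the gas phase, energies are told in electronic energy and a barrier is measured from the separated molecules, save where something else is named. The path runs in one stage. Of the two pairings of frontier orbitals, the gap from the HOMO of partner A to the LUMO of partner B at B3LYP-D3(BJ)/def2-SVP, 4.8 eV, is smaller than the gap from the HOMO of partner B to the LUMO of partner A at B3LYP-D3(BJ)/def2-SVP, 5.8 eV. Turning to the height of the climb, one set of structures, the saddle point and the minima on both sides as optimised at B3LYP-D3(BJ)/def2-SVP, gives a barrier in electronic energy above the separated molecules in the gas phase of 14.4 kcal/mol at B3LYP-D3(BJ)/def2-SVP, 25.7 kcal/mol at B3LYP/6-31G(d), 19.6 kcal/mol at M06-2X/def2-TZVP, 16.4 kcal/mol at PBE0-D3(BJ)/def2-TZVP and 22.9 kcal/mol at ωB97X-D/def2-TZVP. The blind forecast of 27.0 kcal/mol for the barrier in electronic energy above the separated molecules at ωB97X-D/def2-TZVP//B3LYP-D3(BJ)/def2-SVP in the gas phase proved 4.1 kcal/mol too high. Between the two ends of the step the calculation places a reaction energy of -41.3 kcal/mol between the separate, relaxed molecules of the two sides, in electronic energy at ωB97X-D/def2-TZVP//B3LYP-D3(BJ)/def2-SVP in the gas phase.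

In the geometry of the saddle point one finds C4-C3 measuring 2.33 Å at the transition state. The forecast of 2.15 Å for C4-C3 proved 0.18 Å too short. The other new bond appears as C8-C5 measuring 2.17 Å. The forecast of 2.60 Å for C8-C5 proved 0.43 Å too long. For comparison with the finished ring, the product end of the path has C4-C3 measuring 1.53 Å at the product end of the path and C8-C5 measuring 1.54 Å.

Beside the lengths stands a second measure, and by bond order is meant the Wiberg bond order in the IAO basis, by charge the IAO charge, at B3LYP-D3(BJ)/def2-SVP. The two forming bonds show C4-C3 with a bond order of 0.31 at the transition state and C8-C5 with a bond order of 0.38. Within partner A the saddle point has C7-C6 with a bond order of 1.40, C4-C7 with a bond order of 1.50 and C6-C8 with a bond order of 1.42. Partner B shows C3-C5 with a bond order of 1.38. Set against the two ends of the path, C4-C3 stands at 31% of its change in bond order, and C8-C5 stands at 40% of its change in bond order. On average the two forming bonds stand at 35% of their change in bond order. The blind forecast that the transition state would be central does not hold: the saddle point is early.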